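Let us start at the board with the two molecules as drawn, `C[C:7](C)=[N+:3]=[N-:6]` and `CCC[C:2]#[C:8]C`. In the first molecule, C7 carries two methyl groups and is double-bonded to N3. N3 is double-bonded to the terminal atom N6, with a formal plus charge on N3 and a formal minus charge on N6. In the second molecule, C2 and C8 are joined by a triple bond. C8 carries a methyl group and C2 carries a propyl group. Each alkyne carbon bears one alkyl chain, and we can count the difference on the board: one carbon in the chain on C8, three in the chain on C2.

Now the fork. The first molecule offers two ends, C7 and N6, and the alkyne offers two ends, C2 and C8, so there are two ways to lay one across the other. We call them path 2 and path 1. The reaction on path 2 is `C[C:7](C)=[N+:3]=[N-:6].CCC[C:2]#[C:8]C>>CCC[C:2]1=[C:8](C)[N:6]=[N:3][C:7]1(C)C`. Here C7-C2 forms and N6-C8 forms, and C7 with its two methyl groups ends up next to the propyl-bearing carbon. Path 1 gives `CCC[C:2]1=[C:8](C)[C:7](C)(C)[N:3]=[N:6]1`. Here C7-C8 forms and N6-C2 forms, and C7 ends up next to the methyl-bearing carbon. Each product is a five-membered ring built from C2, C8, C7, N3 and N6. In both rings C7-N3 drops to a single bond, and the triple bond between C2 and C8 is drawn as a double bond. The atoms are the same on both sides of the fork, and only their connections differ.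

What would one expect from the structures alone? The forecaster reasoned that C7 would be the nucleophilic end and N6 the less nucleophilic end. It reasoned that a propyl group would be a marginally better donor than a methyl group. That should leave C8 very slightly the more electron-poor alkyne carbon, and C7 should then bond there, on path 1. The forecaster argued that the doubly methylated C7 would also go better with the smaller group on C8. It judged that both effects would be small. The forecaster expected that the two barriers would come out about the same.

Energies are given in electronic energy at ωB97M-V/def2-TZVP//B3LYP-D3(BJ)/def2-SVP in the gas phase and a barrier is counted from the separated molecules, unless something else is named. On the two barriers, the blind forecast that the two barriers would come out about the same holds: the barrier in electronic energy above the separated molecules at ωB97M-V/def2-TZVP//B3LYP-D3(BJ)/def2-SVP in the gas phase on path 2, 15.2 kcal/mol, and that on path 1, 15.8 kcal/mol, are about the same.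

What does each saddle point look like? On both paths the reacting atoms form a ring of five atoms. Bond orders are Wiberg bond orders in the IAO basis and charges are IAO charges, at B3LYP-D3(BJ)/def2-SVP. How far have the new bonds come? For the ring with C7 on the propyl-bearing carbon, C7-C2 has made 27% of its change in bond order at the transition state of path 2, and N6-C8 has made 23% of its change in bond order. For the ring with C7 on the methyl-bearing carbon, C7-C8 has made 27% of its change in bond order at the transition state of path 1, and N6-C2 has made 23% of its change in bond order. Where does that put the saddle points along the way from the two molecules to the ring? The transition state is early in both paths.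

Next we look at the alkyne carbons, with the drawings beside us: C2 meets C7 on path 2, and C8 meets C7 on path 1. Path 2 has -0.11 e on C2 at the transition state of path 2 and -0.07 e on C8. Path 1 has -0.10 e on C8 at the transition state of path 1 and -0.08 e on C2. And the two ends of the first molecule? The two paths are about the same in the charge on C7 and the charge on N6, all at the transition state.

That brings us to the gap between the two saddle points. The barrier in electronic energy above the separated molecules at ωB97M-V/def2-TZVP//B3LYP-D3(BJ)/def2-SVP in the gas phase of path 1 and that of path 2 lie 0.6 kcal/mol apart, which counts as about the same. With that gap on the board, path 2 and path 1 lie too close to name a winner.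

What about the other end of each path, the two rings themselves? The reaction energy in electronic energy between the separate, relaxed molecules of the two sides at ωB97M-V/def2-TZVP//B3LYP-D3(BJ)/def2-SVP in the gas phase on path 2, -59.1 kcal/mol, and that on path 1, -59.8 kcal/mol, are about the same. A final pair of barriers goes on the board: the barrier in electronic energy above the separated molecules at B3LYP-D3(BJ)/def2-SVP in the gas phase on path 2, 12.5 kcal/mol, and that on path 1, 13.1 kcal/mol, are about the same.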